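The question is what path the rearrangement `C1[CH2:8][CH:6]1[CH2:3][OH:4]>>C1[CH2:8][CH2:3][CH:6]1[OH:4]` takes, how high its barrier is and in what sequence its bonds change.

As drawn, the hydroxyl oxygen O4 sits on the exocyclic methylene carbon C3, and C3 sits on C6, a ring carbon. C6 belongs to a three-membered ring with C8 and a third, unlabelled carbon. In the product the ring has four members, C3 is one of them, and O4 sits on C6. Both sides carry no formal charge. Reading the two structures against each other, C3-C8 forms and O4-C6 forms, while C6-C8 breaks and O4-C3 breaks. The reacting atoms C3, O4, C6 and C8 make up a ring of four atoms at the transition state.

The forecaster reasoned that a neutral molecule with no leaving group would have to build its electron deficiency itself. It reasoned, mistakenly, that the oxygen would stabilise a developing positive charge best by starting to detach from C3; that detachment would create the charge on carbon rather than stabilise it. The forecaster expected O4-C3 to loosen first and O4-C6 to close only once C8 had largely migrated. The path was expected to run in two stages: loosening of the hydroxyl group and the ring bond, then collapse of the new ring and capture of oxygen by C6. The forecaster judged that the transition state would sit around the middle in terms of bond changes. The forecaster argued from the neutral four-centre shift of the hydroxyl group to a figure for the barrier.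

What follows is electronic energy at B3LYP-D3(BJ)/def2-SVP in the gas phase wherever nothing else is named, with each barrier counted from the minimum at the reactant end of the path. The charges are IAO charges and the bond orders are of Wiberg's kind, in the IAO basis.

Take the two bonds that break, C6-C8 and O4-C3: at 5% of the stretch of the path in which the bonds change the electronic energy at B3LYP-D3(BJ)/def2-SVP in the gas phase is 40.6 kcal/mol above the minimum at the reactant end of the path, with C3-C8 at 2.54 Å (bond order 0.02), O4-C6 at 2.24 Å (0.03), C6-C8 at 1.65 Å (0.88), O4-C3 at 1.77 Å (0.84).

Where does the transition state lie? The transition state lies at 50% of the stretch of the path in which the bonds change. The blind forecast that the transition state would be central holds: the four forming and breaking bonds have made 51% of their change in bond order at the transition state, on average: by that measure (under 40% early, over 60% late) it is central; where it lies on the way, in per cent of the stretch, is another measure.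

How high is it? The calculation finds a barrier in electronic energy above the minimum at the reactant end of the path at ωB97M-V/def2-TZVP//B3LYP-D3(BJ)/def2-SVP in the gas phase that comes to 98.0 kcal/mol. The path itself has a barrier in electronic energy above the minimum at the reactant end of the path at B3LYP-D3(BJ)/def2-SVP in the gas phase that comes to 93.5 kcal/mol. The blind forecast of 65.0 kcal/mol for the barrier in electronic energy above the minimum at the reactant end of the path at B3LYP-D3(BJ)/def2-SVP in the gas phase lies 28.5 kcal/mol under the calculated value.

Do the bonds change together or one after the other? Along the path C6-C8 changes before C3-C8, and along the path O4-C3 changes before C3-C8. Bond by bond, O4-C3 reaches half of its change at 40% of the stretch of the path in which the bonds change, and O4-C6 reaches half of its change at 58% of that stretch. For the pair of carbon-oxygen bonds, the blind forecast that O4-C3 would change before O4-C6 along the path holds: along the path O4-C3 changes before O4-C6. The shape of the path: the forecast that the path would run in two stages does not hold: the path runs in one stage.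

Now turn to the two bonds that form, C3-C8 and O4-C6: at 74% of the stretch of the path in which the bonds change the electronic energy at B3LYP-D3(BJ)/def2-SVP in the gas phase is 76.0 kcal/mol above the minimum at the reactant end of the path, with C3-C8 at 2.25 Å (bond order 0.74), O4-C6 at 1.74 Å (0.73), C6-C8 at 2.14 Å (0.09), O4-C3 at 2.22 Å (0.11). At 74% of that stretch the path is not yet at its end: the energy there lies 80.4 kcal/mol above the minimum at the product end of the path. The whole step has a reaction energy in electronic energy between the minima at the two ends of the path at B3LYP-D3(BJ)/def2-SVP in the gas phase that comes to -4.4 kcal/mol.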